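Two bonds form and two break in `C[S:3](C)=O.Clc1ccc([C:9](=[O:2])[O:5][OH:8])cc1>>C[S:3](C)(=O)=[O:8].Clc1ccc([C:9]([OH:2])=[O:5])cc1`: S3-O8 and H8-O2 form, O8-H8 and O8-O5 break.

As drawn, from left to right, this step is an oxidation of a sulfoxide to a sulfone by a peracid.

In `C[S:3](C)=O`, S3 carries two methyl groups and one oxygen. In `[O:2]=[C:9]([O:5][OH:8])c1ccc(Cl)cc1`, O8 is bonded to O5 and H8, and O5 is bonded to C9, which also carries O2 and the chlorinated ring. O8 moves over to S3, and H8 moves over to O2. On the acid side, O5-C9 rises to a double bond and C9-O2 drops to a single bond.

How high is the saddle point of this step, and how many numbers can rightly be called its barrier? An answer needs a convention. What follows is electronic energy at ωB97M-V/def2-TZVP on geometries from B3LYP-D3(BJ)/def2-SVP in the gas phase wherever nothing else is named, with each barrier counted from the separated molecules. In the calculation, the step has a 16.2 kcal/mol barrier in electronic energy above the separated molecules at ωB97M-V/def2-TZVP//B3LYP-D3(BJ)/def2-SVP in the gas phase.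

What becomes of that number once zero-point energy enters? The calculation gives a 16.1 kcal/mol barrier in electronic energy with zero-point energy above the separated molecules at ωB97M-V/def2-TZVP//B3LYP-D3(BJ)/def2-SVP in the gas phase. And what of enthalpy? The step now shows a 16.2 kcal/mol barrier in enthalpy above the separated molecules at ωB97M-V/def2-TZVP//B3LYP-D3(BJ)/def2-SVP in the gas phase.

What does free energy make of the same saddle point? The free energy of activation is the difference in Gibbs energy between the transition state and the separated reactants in their standard state. With harmonic modes, the step has a 26.9 kcal/mol barrier in free energy (harmonic, 1 atm) above the separated molecules at ωB97M-V/def2-TZVP//B3LYP-D3(BJ)/def2-SVP in the gas phase. Going from electronic energy to free energy (harmonic, 1 atm) at B3LYP-D3(BJ)/def2-SVP in the gas phase raises the barrier, counted from the separated molecules, by 10.7 kcal/mol.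

How much hangs on the treatment of the low modes? Their treatment after Grimme yields a 28.7 kcal/mol barrier in free energy (low modes after Grimme, 1 atm) above the separated molecules at ωB97M-V/def2-TZVP//B3LYP-D3(BJ)/def2-SVP in the gas phase.

And what does the standard state contribute? With harmonic modes, the computed step has a 25.0 kcal/mol barrier in free energy (harmonic, 1 M) above the separated molecules at ωB97M-V/def2-TZVP//B3LYP-D3(BJ)/def2-SVP in the gas phase. With low modes after Grimme, it has a 26.8 kcal/mol barrier in free energy (low modes after Grimme, 1 M) above the separated molecules at ωB97M-V/def2-TZVP//B3LYP-D3(BJ)/def2-SVP in the gas phase. Going from electronic energy to free energy (low modes after Grimme, 1 M) at B3LYP-D3(BJ)/def2-SVP in the gas phase raises the barrier, counted from the separated molecules, by 10.6 kcal/mol.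

When the geometries stay as they are and only the functional and basis set change, what becomes of the barrier? With the saddle point and the minima on both sides kept as optimised at B3LYP-D3(BJ)/def2-SVP, the barrier in electronic energy above the separated molecules in the gas phase comes to 5.1 kcal/mol at B3LYP-D3(BJ)/def2-SVP, 7.5 kcal/mol at B3LYP/6-31G(d), 19.4 kcal/mol at M06-2X/def2-TZVP, 15.6 kcal/mol at ωB97X-D/def2-TZVP and 16.2 kcal/mol at ωB97M-V/def2-TZVP.

How far does each entry stand from the geometry's own level? Set against B3LYP-D3(BJ)/def2-SVP, B3LYP/6-31G(d)//B3LYP-D3(BJ)/def2-SVP raises the barrier, counted from the separated molecules, by 2.4 kcal/mol, both in electronic energy in the gas phase. Next, set against B3LYP-D3(BJ)/def2-SVP, M06-2X/def2-TZVP//B3LYP-D3(BJ)/def2-SVP raises the barrier, counted from the separated molecules, by 14.3 kcal/mol, both in electronic energy in the gas phase. Then, set against B3LYP-D3(BJ)/def2-SVP, ωB97X-D/def2-TZVP//B3LYP-D3(BJ)/def2-SVP raises the barrier, counted from the separated molecules, by 10.5 kcal/mol, both in electronic energy in the gas phase.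

Where does the step lead, once O8 sits on S3?

The path has a reaction energy of -67.8 kcal/mol in electronic energy between the minima at the two ends of the path at B3LYP-D3(BJ)/def2-SVP in the gas phase.

The step has a reaction energy of -82.1 kcal/mol in electronic energy between the minima at the two ends of the path at ωB97M-V/def2-TZVP//B3LYP-D3(BJ)/def2-SVP in the gas phase.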